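Every bond stays in place through this step, and the start and end of each molecule are drawn alike. The step, each time, is the passage of two joined aromatic rings through one plane. What changes is the angle about one single bond, and the rest of each molecule rides along with its ring. I have three molecules for you, each a pair of aromatic ring systems joined at one axis, and I look first at the four atoms flanking that axis. Both energies and geometries rest on OrbMol v2, which is a neural network potential.

First comes case A: `[n:1]12c(CCC[CH2:6]1)n[cH:2][c:4]2-[c:3]1[cH:5]c(NC(=O)[C@H]2CCC[C@H](C2)NC(=O)C)nc[c:7]1Cl`. Here C4-C3 joins an imidazole ring, fused to a six-membered ring, to a pyridine ring that carries an amide out to a cyclohexane with an acetamido group. Next to the axis of case A, N1 belongs to a fused ring, C2 bears a hydrogen, C7 bears a chlorine and C5 bears a hydrogen. Going through the plane brings N1 of case A past C5 and C2 past C7.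

Next comes case B: `C1(C)(C[C@@H](c2c(c([cH:14][c:11]([c:9]2Cl)-[c:13]2[cH:12]ccc3ccn([CH3:16])[c:10]32)C)N1)C)C`. Here C13-C11 joins the benzene ring of an indole, its ring nitrogen carrying a methyl group, to a benzene ring fused to a six-membered ring that holds a nitrogen and three methyl groups. Of the four atoms beside the axis of case B, C9 bears a chlorine, C14 bears a hydrogen, C10 belongs to a fused ring and C12 bears a hydrogen. At the transition state C10 of case B faces C14 and C12 faces C9.

Last comes case C: `c1cc2[n:18]([c:17]([cH:20]1)-[c:24]1[c:22]([Cl:19])cc(OC)c(OC)[cH:21]1)cc(n2)Cc1[nH]c2ccc(Cl)nc2n1`. Here C24-C17 joins a benzene ring with two methoxy groups to a fused pair of rings, one six-membered and one five-membered, sharing N18. A methylene link on the five-membered ring leads to another fused ring system with its own chlorine. Next to the axis of case C, N18 belongs to a fused ring, C20 bears a hydrogen, C22 bears a chlorine and C21 bears a hydrogen. Going through the plane brings C22 of case C past C20 and C21 past N18.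

How do the three barriers rank? Gas-phase electronic energy is meant, counted from the first minimum. The computation gives a 4.9 kcal/mol barrier for case A and a climb of 18.8 kcal/mol to the saddle point for case C. It also gives a climb of 26.1 kcal/mol to the saddle point for case B. A single starting conformer stands behind each barrier. The end of case A lies at 0.3 kcal/mol against the start, which counts as level. End minus start of case B is 0.2 kcal/mol, too little to call one the lower. The end minus the start of case C comes to 0.2 kcal/mol, and the two count as level. Ranked by rising barrier: case A, case C, case B.

Now for the geometry at the axis. The angle between the two ring planes of case A moves from about 40° through 6° at the saddle to about 45°. In the first minimum the twist about C24-C17 of case C is about 65°, at the saddle point 7°, in the second minimum about 65°. At the saddle point the twist about C13-C11 of case B comes to 20°; it is about 80° in the first minimum and about 80° in the second minimum. For the contacts, H6 sits on the ring carbon bonded to N1 and H5 sits on C5, H16 belongs to the methyl group on the indole nitrogen and H14 sits on C14, and H20 sits on C20 while Cl19 is the chlorine on C22. Where N1 of case A passes C5, H6···H5 closes to 1.79 Å at the saddle point. At the saddle point, where C10 of case B meets C14, H16···H14 is down to 1.95 Å. Where C22 of case C passes C20, Cl19···H20 closes to 2.22 Å in the transition state. These molecules differ in more than the groups next to the axis. Keep the side chains in view when you read the three numbers together. Each molecule has one computed saddle point here, and others may exist. All these figures come from one source. The potential was fitted to ωB97M-V in def2-TZVPD.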